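`[H]/N=[C:1](C)\[C:4](O)=[C:5](\N)[O:6]C`

Let us begin with the bookkeeping of bonds. One new bond, C1-O6, forms. Two old ones go: C4-C1 breaks, and C5-O6 breaks as well. You can read all of this from the labelled reaction, `[H]/N=[C:1](C)\[C:4](O)=[C:5](\N)[O:6]C>>[H]/N=[C:1](/C)[O:6]C.N[C:5]#[C:4]O`.

Look at the reactant, `[H]/N=[C:1](C)\[C:4](O)=[C:5](\N)[O:6]C`. C1 is the imine carbon and carries a methyl group. It is joined to C4, which bears the hydroxyl group. C4 is doubly bonded to C5, and C5 holds both the amino group and the methoxy oxygen O6. What does the step do with this chain? The methoxy group leaves C5 and ends on C1, while C1 lets go of C4. That gives two fragments: `[H]/N=[C:1](/C)[O:6]C`, in which O6 now sits on the imine carbon, and `N[C:5]#[C:4]O`, in which C5-C4 is drawn as a triple bond where the reactant had a double bond.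

Which atoms take part at the saddle point? C1, C4, C5 and O6, and there the reacting atoms form a ring of four atoms.

Now to the energies, and you need the convention before any number: what follows is electronic energy at B3LYP-D3(BJ)/def2-SVP in the gas phase wherever nothing else is named, with each barrier counted from the minimum at the reactant end of the path. The saddle point and the minima on both sides were optimised at B3LYP-D3(BJ)/def2-SVP; every other level here is a single point on those structures. So the questions are these. How high is the barrier of this step? And what does the number do when you hand the same structures to another level?

Take the shifts in order, starting with the level that carries the nearest name. In the calculation, going from B3LYP-D3(BJ)/def2-SVP to B3LYP/def2-SVP//B3LYP-D3(BJ)/def2-SVP, in electronic energy in the gas phase, moves the barrier, counted from the minimum at the reactant end of the path, by 0.5 kcal/mol, which counts as about the same. Next comes a level with another name and another basis set: going from B3LYP-D3(BJ)/def2-SVP to M06-2X/def2-TZVP//B3LYP-D3(BJ)/def2-SVP, in electronic energy in the gas phase, raises the barrier, counted from the minimum at the reactant end of the path, by 6.0 kcal/mol. For the third of them, going from B3LYP-D3(BJ)/def2-SVP to ωB97M-V/def2-TZVP//B3LYP-D3(BJ)/def2-SVP, in electronic energy in the gas phase, raises the barrier, counted from the minimum at the reactant end of the path, by 1.5 kcal/mol.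

Now you are ready for the barriers themselves, in that same order of levels. Computed side by side, with the saddle point and the minima on both sides kept as optimised at B3LYP-D3(BJ)/def2-SVP, the barrier in electronic energy above the minimum at the reactant end of the path in the gas phase comes to 78.3 kcal/mol at B3LYP-D3(BJ)/def2-SVP, 78.8 kcal/mol at B3LYP/def2-SVP, 84.2 kcal/mol at M06-2X/def2-TZVP and 79.8 kcal/mol at ωB97M-V/def2-TZVP.

What about the two ends of the path? Here you ask what separates the reactant minimum from the pair of fragments. At the geometry's own level the calculation finds a 35.1 kcal/mol reaction energy in electronic energy between the minima at the two ends of the path at B3LYP-D3(BJ)/def2-SVP in the gas phase. The next level yields a 33.8 kcal/mol reaction energy in electronic energy between the minima at the two ends of the path at B3LYP/def2-SVP//B3LYP-D3(BJ)/def2-SVP in the gas phase. Then you have a 32.8 kcal/mol reaction energy in electronic energy between the minima at the two ends of the path at M06-2X/def2-TZVP//B3LYP-D3(BJ)/def2-SVP in the gas phase. The series closes with a 35.0 kcal/mol reaction energy in electronic energy between the minima at the two ends of the path at ωB97M-V/def2-TZVP//B3LYP-D3(BJ)/def2-SVP in the gas phase.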